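`CC(=O)/[CH:9]=[N+:2](/C)[O-:5].COC[CH:7]=[CH2:4]`

The question is what exchanging the methoxymethyl group on C7 for a methoxycarbonyloxy group does to the barrier and to the transition state of this nitrone cycloaddition.

As drawn, the two reactions are `CC(=O)/[CH:9]=[N+:2](/C)[O-:5].COC[CH:7]=[CH2:4]>>COC[C@H:7]1[C@@H:9](C(C)=O)[N:2](C)[O:5][CH2:4]1` and `CC(=O)/[CH:9]=[N+:2](/C)[O-:5].COC(=O)O[CH:7]=[CH2:4]>>COC(=O)O[C@H:7]1[C@@H:9](C(C)=O)[N:2](C)[O:5][CH2:4]1`. The nitrone is the same in both: C9 carries an acetyl group and a double bond to N2, and N2 carries a methyl group and O5. The alkene has a terminal methylene end, C4, and an internal carbon, C7. Two bonds form, C9-C7 and O5-C4, and C9-N2 and C7-C4 each drop to a single bond, so a ring of five atoms closes. The one change sits on C7, an atom that gains a bond. In the methoxycarbonyloxy member an oxygen stands directly on C7, and that oxygen carries a methoxycarbonyl group; in the methoxymethyl member a carbon stands on C7, and the ether oxygen sits on that carbon.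

From these structures the forecaster reasoned that the acetyl group would make C9 the electrophilic site of the nitrone. It expected electrons to flow from the alkene into the dipole, and a richer alkene should then react more easily. The forecaster thought that the oxygen on C7 would raise the alkene's donor orbital above that of an alkyl-substituted alkene. The forecaster judged that the acyl part on that oxygen and the joining of C9 to the substituted carbon would take away much of this advantage. The forecaster concluded that the methoxycarbonyloxy member would still have the lower barrier, by a small margin.

The setting, unless another is named: electronic energy, ωB97M-V/def2-TZVP//B3LYP-D3(BJ)/def2-SVP, the gas phase, with a barrier measured from the separated molecules. The blind forecast that the methoxycarbonyloxy member would have the lower barrier does not hold: the barrier in electronic energy above the separated molecules at ωB97M-V/def2-TZVP//B3LYP-D3(BJ)/def2-SVP in the gas phase for the methoxycarbonyloxy member, 14.1 kcal/mol, is higher than that for the methoxymethyl member, 12.0 kcal/mol. Concerning the size of the gap, the blind forecast of 1.5 kcal/mol for the gap by which the methoxycarbonyloxy member would lie below the other, both barriers taken in electronic energy above the separated molecules at ωB97M-V/def2-TZVP//B3LYP-D3(BJ)/def2-SVP in the gas phase, came out 3.6 kcal/mol too large. In the calculation, the barrier in electronic energy above the separated molecules at ωB97M-V/def2-TZVP//B3LYP-D3(BJ)/def2-SVP in the gas phase of the methoxycarbonyloxy member lies 2.1 kcal/mol above that of the methoxymethyl member.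

The varied group stands on C7. The bond to ask about is C9-C7, with O5-C4 beside it. By bond order is meant the Wiberg bond order in the IAO basis, by charge the IAO charge, at B3LYP-D3(BJ)/def2-SVP. O5-C4 and C9-C7 are about equally far along at the transition state of the methoxymethyl member, and O5-C4 and C9-C7 are about equally far along at the transition state of the methoxycarbonyloxy member. For the path as a whole, the transition state is central in both members. Side by side, the two members are about the same in the mean share of their change in bond order that the two forming bonds have made, the charge on C9, the charge on O5, the charge on C4 and the synchronicity, all at the transition state. The atom with the varied group remains. At C7, the charge on C7 at the transition state of the methoxymethyl member, -0.17 e, is more negative than that at the transition state of the methoxycarbonyloxy member, 0.01 e.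

The step ends at the five-membered ring, `COC[C@@H]1CON(C)[C@@H]1C(C)=O` in one member and `COC(=O)O[C@@H]1CON(C)[C@@H]1C(C)=O` in the other. For this end of the path, the reaction energy in electronic energy between the separate, relaxed molecules of the two sides at ωB97M-V/def2-TZVP//B3LYP-D3(BJ)/def2-SVP in the gas phase for the methoxycarbonyloxy member, -31.2 kcal/mol, is higher than that for the methoxymethyl member, -34.7 kcal/mol. Read at the level of the geometries, the barrier in electronic energy above the separated molecules at B3LYP-D3(BJ)/def2-SVP in the gas phase for the methoxycarbonyloxy member, 9.1 kcal/mol, is higher than that for the methoxymethyl member, 6.2 kcal/mol.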